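`C[Si](C)(C)[C:10](=[O:3])[CH:6]=[C:9]=[O:1].C[C:8]#[CH:5]`

A trimethylsilyl group sits on C10, the carbon that also bears O3 as a carbonyl oxygen. C10 is joined through C6 to the ketene carbon C9, which carries O1. On the other partner a methyl group sits on C8, while C5 is the terminal carbon of the triple bond and bears one hydrogen. Drawn in full, with these labels, the step is `C[Si](C)(C)[C:10](=[O:3])[CH:6]=[C:9]=[O:1].C[C:8]#[CH:5]>>C[Si](C)(C)[c:10]1[o:3][cH:5][c:8](C)[c:9](=[O:1])[cH:6]1`.

As drawn, from left to right, this step is a [4+2] cycloaddition of an alpha-oxoketene with an alkyne to a 4H-pyran-4-one.

Two bonds form, O3-C5 and C9-C8. In the product as drawn, C10-C6 gains double-bond character, O3-C10 drops to a single bond and C6-C9 drops to a single bond. C5-C8 stands there as a double bond.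

What would one expect from the structures alone? The forecaster reasoned that the ketene carbon C9 would be strongly electrophilic and that the pi system of the alkyne would be the only nucleophile present. It thought that C8 would carry developing positive character better than C5. The forecaster judged O3 a weak nucleophile toward an alkyne carbon, so O3-C5 should lag far behind C9-C8. The ring closure at O3 would then come on the far side of the saddle point, which would give the path two stages through one saddle point. The forecaster concluded that the transition state should be early, with O3-C5 still remote and the alkyne only slightly bent. It reasoned that an unactivated alkyne would face a higher barrier than an electron-rich alkene would, and that it would face a lower one than a concerted all-carbon cycloaddition.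

Now the calculation. Barriers are counted from the complex of the two partners; unless something else is named they are given in electronic energy, in the gas phase, at B3LYP-D3(BJ)/def2-SVP. By bond order is meant the Wiberg bond order in the IAO basis. The atoms to watch are O3 and C5, with C9 and C8 beside them. 3% into the stretch of the path in which the bonds change, the electronic energy at B3LYP-D3(BJ)/def2-SVP in the gas phase stands at 14.6 kcal/mol above the complex of the two partners; O3-C5 is 2.38 Å long (bond order 0.06), C9-C8 is 2.53 Å long (0.08).

Where does the transition state lie? The transition state comes at 32% of the stretch of the path in which the bonds change. The blind forecast that the transition state would be early holds: judged by how far the bond changes have come at the transition state, 23% on average (under 40% early, over 60% late), the transition state is early; the per cent of the stretch says where it lies on the way, which is another measure.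

How high is the barrier? The calculation arrives at a barrier in electronic energy above the complex of the two partners at ωB97M-V/def2-TZVP//B3LYP-D3(BJ)/def2-SVP in the gas phase that comes to 27.4 kcal/mol. Beside it stands a barrier in electronic energy above the complex of the two partners at B3LYP-D3(BJ)/def2-SVP in the gas phase that comes to 21.0 kcal/mol. The blind forecast of 23.0 kcal/mol for the barrier in electronic energy above the complex of the two partners at B3LYP-D3(BJ)/def2-SVP in the gas phase was 2.0 kcal/mol too high, which counts as a hit.

Do C9-C8 and O3-C5 change together or one after the other? C9-C8 is half changed at 47% of the stretch of the path in which the bonds change, and O3-C5 is half changed at 56% of that stretch. The blind forecast that C9-C8 would change before O3-C5 along the path has the numbers leaning in its favour: they put C9-C8 ahead, though not by enough on every measure for a firm call. Turning to the shape of the path, the forecast that the path would run in two stages does not hold: along the path the bonds change in one stage.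

What do the pairs O3 and C5, C9 and C8 look like past the saddle point? 75% into the stretch of the path in which the bonds change, the electronic energy at B3LYP-D3(BJ)/def2-SVP in the gas phase stands at 13.3 kcal/mol below the complex of the two partners; O3-C5 is 1.77 Å long (bond order 0.79), C9-C8 is 1.64 Å long (0.88). At 75% of that stretch the path is not yet at its end: the energy there lies 48.2 kcal/mol above the minimum at the product end of the path. The step shows a -61.5 kcal/mol reaction energy in electronic energy between the minima at the two ends of the path at B3LYP-D3(BJ)/def2-SVP in the gas phase.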